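`CC[C@@:3]1(c2ccccc2OC)[CH2:7][C:1](=O)[O:4]1`

An ethyl group and an ortho-methoxyphenyl group sit on C3, a ring carbon of the reactant in the step `CC[C@@:3]1(c2ccccc2OC)[CH2:7][C:1](=O)[O:4]1>>CC[C:3](c1ccccc1OC)=[O:4].O=[C:1]=[CH2:7]`. The step drawn here, read from left to right, is a [2+2] cycloreversion of a beta-lactone to a ketene and a carbonyl compound. The reactant, `CC[C@@:3]1(c2ccccc2OC)[CH2:7][C:1](=O)[O:4]1`, holds a four-membered ring of C3, C7, C1 and O4. C1 is the carbonyl carbon of this cyclic ester: it bears an exocyclic oxygen through a double bond and is joined to the ring oxygen O4. Next to it stands C7, a methylene carbon that links C1 to C3. Besides its ethyl and aryl groups, C3 is bonded to C7 and O4, which gives it four different partners and makes it a stereocentre, drawn with a defined configuration. The aryl group on C3 is a benzene ring with its methoxy group on the carbon adjacent to the point of attachment. The product side holds two separate molecules. One is the aryl ethyl ketone `CC[C:3](=[O:4])c1ccccc1OC`, in which C3 is the carbonyl carbon, has three partners and is no stereocentre, and O4 is the carbonyl oxygen. The other is ketene, `[CH2:7]=[C:1]=O`, in which C1 carries its oxygen and a double bond to the methylene carbon C7. Two bonds break: C7-C3 and O4-C1. C3-O4 rises to a double bond. C7-C1 rises to a double bond as well. Both of these double bonds join atoms already bonded in the ring. Each reaction energy is taken between the separate, relaxed molecules of the two sides; the geometries come from B3LYP-D3(BJ)/def2-SVP and stay the same at both levels; electronic energies in the gas phase are used throughout. For this step the calculation gives a reaction energy of 28.6 kcal/mol at M06-2X/def2-TZVP and of 30.6 kcal/mol at ωB97M-V/def2-TZVP: a shift of +2.0 kcal/mol. Within the class, over 167 counted steps, the same change of level shifts the reaction energy by +1.6 kcal/mol in the median, by +1.0 kcal/mol to +2.1 kcal/mol in eight of ten; this step is among those counted and lies inside that span. Given a further step of the class, the reaction energy at ωB97M-V/def2-TZVP is estimated as the one at M06-2X/def2-TZVP plus 1.6 kcal/mol, usually to within 0.6 kcal/mol, that span's farthest reach from its median; what the margin covers is the shift's spread among the counted steps, not the error of either level. Worked on this step, 28.6 kcal/mol plus 1.6 kcal/mol makes 30.2 kcal/mol; the value computed at ωB97M-V/def2-TZVP is 30.6 kcal/mol; the difference, 0.4 kcal/mol, is inside the margin.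

How often such an estimate holds was counted on some computed cases of the class; for further cases it may hold less often.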